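Question: which bonds change in the step drawn here, and what barrier does the calculation give for it? In `COc1ccc([C:2]([O:5][CH2:9][CH:3]=[CH2:4])=[S:1])cc1>>COc1ccc([C:2](=[O:5])[S:1][CH2:4][CH:3]=[CH2:9])cc1`, the carbon C2 bears a para-methoxyphenyl group, a double bond to S1 and a single bond to O5. On its other side O5 carries an allyl chain: the methylene carbon C9, the vinyl carbon C3 and the terminal methylene carbon C4, with C3-C4 drawn double. The sulfur S1 bears nothing beyond C2, and C4 bears two hydrogens. The step drawn here, read from left to right, is a concerted [3,3] rearrangement of an O-allylic thiono compound to the S-allylic thiolo compound. The new bond S1-C4 forms between the sulfur and the chain end, and O5-C9 breaks. C2-O5 rises to a double bond, and S1-C2 drops to a single bond. In the chain, C9-C3 rises to a double bond, and C3-C4 drops to a single bond. At the saddle point the six reacting atoms form a ring, a chair. In the product, C4 is the methylene on sulfur and C9 is the new terminal methylene. The geometries come from B3LYP-D3(BJ)/def2-SVP; the barriers, electronic energies in the gas phase, count from the reactant at its lowest located minimum. At B3LYP/def2-SVP this step's barrier is 32.0 kcal/mol, at B3LYP-D3(BJ)/def2-SVP 28.6 kcal/mol: a move by -3.4 kcal/mol. That move has a median of -2.2 kcal/mol in its class (201 steps computed alike) and runs from -3.5 kcal/mol to -1.0 kcal/mol in eight of ten: this step lies inside that span. An estimate for a next step of the class computed alike: its barrier at B3LYP/def2-SVP and the class's median on top, 1.3 kcal/mol either way, for the barrier at B3LYP-D3(BJ)/def2-SVP; eight of ten or more of the counted steps bear that out. If nothing is added, this step's barrier at B3LYP/def2-SVP is 3.4 kcal/mol off the one at B3LYP-D3(BJ)/def2-SVP; with the median added the sum reads 29.8 kcal/mol and misses by 1.2 kcal/mol: within the allowance. This step is one of the 201 steps counted.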